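`CC(C)/[CH:5]=[S+:8]/[O-:7].CN(C)C(=O)[CH:4]=[CH2:2]>>CC(C)[C@H:5]1[S:8][O:7][C@H:4](C(=O)N(C)C)[CH2:2]1`

`CC(C)/[CH:5]=[S+:8]/[O-:7].c1csc([CH:4]=[CH2:2])c1>>CC(C)[C@H:5]1[S:8][O:7][C@H:4](c2cccs2)[CH2:2]1`

The two reactions drawn here belong to one class: read from left to right, each is a 1,3-dipolar cycloaddition of a sulfine (a thiocarbonyl oxide) to an alkene.

Both reactions use the same sulfine: an isopropyl group sits on C5, C5 is double-bonded to S8, and S8 carries O7, with a formal positive charge on S8 and a formal negative charge on O7. Both alkenes also share one pattern: a terminal methylene carbon, C2, is double-bonded to C4, which bears one hydrogen and one substituent. Two bonds form, C5-C2 and O7-C4. C5-S8 drops to a single bond, and C2-C4 drops to a single bond. The one group that is changed stands directly on C4, an atom that gains a bond. In the dimethylcarbamoyl member, C4 bears a carbonyl carbon whose nitrogen carries two methyl groups, and the alkene is an acrylamide. In the 2-thienyl member, C4 bears a thiophene ring, joined through the ring carbon adjacent to the ring sulfur. Each product is a neutral five-membered ring running S8, O7, C4, C2, C5 and back to S8, with O7 bonded to S8. The isopropyl group stands on C5 and the changed group on C4, and both carbons are stereocentres as drawn.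

For either member a barrier is the height above the separated molecules; electronic energy and the gas phase hold for every barrier here; gaps of 1.0 kcal/mol or less are left uncalled; one set of geometries, from B3LYP-D3(BJ)/def2-SVP, serves both levels. Each member's transition state is the exo one; the endo paths are not compared here.

At M06-2X/def2-TZVP one finds a barrier of 12.9 kcal/mol for the dimethylcarbamoyl member and of 16.4 kcal/mol for the 2-thienyl member: the two lie 3.5 kcal/mol apart, and the dimethylcarbamoyl member has the lower barrier.

The dimethylcarbamoyl member's barrier stands at 13.4 kcal/mol and the 2-thienyl member's at 17.3 kcal/mol at ωB97M-V/def2-TZVP: the dimethylcarbamoyl member has the lower one, by 3.9 kcal/mol.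

From M06-2X/def2-TZVP to ωB97M-V/def2-TZVP the dimethylcarbamoyl member's barrier moves by +0.5 kcal/mol and the 2-thienyl member's by +0.9 kcal/mol; the 2-thienyl member's barrier less the dimethylcarbamoyl member's makes a gap of +3.5 kcal/mol before the change and of +3.9 kcal/mol after, a move of 0.4 kcal/mol.

Over 481 counted pairs, made of 378 reactions of this class, the same change of level moves a barrier by 0.3 kcal/mol in the median and a pair's gap by 0.2 kcal/mol, sizes without sign; eight of ten gaps move by 0.4 kcal/mol or less; among the 337 pairs with a called gap at M06-2X/def2-TZVP the order is the same at ωB97M-V/def2-TZVP for 320, the other way round for none and too close to call for 17; this pair is among those counted.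

As for a further pair of this class, the gap at ωB97M-V/def2-TZVP is usually found within 0.4 kcal/mol of the gap at M06-2X/def2-TZVP; the barriers themselves move somewhat further: 0.3 kcal/mol in the median against 0.2 kcal/mol, less than twice as far; these numbers leave aside how near either level comes to the truth.

This pair's gap moves by 0.4 kcal/mol, within the 0.4 kcal/mol that eight of ten keep; and the order stands: the lower barrier is the dimethylcarbamoyl member's at M06-2X/def2-TZVP and at ωB97M-V/def2-TZVP.

How often such an estimate holds was counted on some computed cases of the class; for further cases it may hold less often.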